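`C[c:9]1[n:7][n:8][cH:10][n:3][n:6]1.C[Si](C)(C)C[C:2]#[CH:1]>>C[Si](C)(C)C[C:2]1=[CH:1][C@@:9]2(C)[N:7]=[N:8][C@@H:10]1[N:3]=[N:6]2`

`C[c:9]1[n:7][n:8][cH:10][n:3][n:6]1.CC(C)(C)[C:2]#[CH:1]>>CC(C)(C)[C:2]1=[CH:1][C@@:9]2(C)[N:7]=[N:8][C@@H:10]1[N:3]=[N:6]2`

One class holds both reactions shown: taken from left to right as drawn, either one is a Diels-Alder reaction of an azine with an alkyne.

The single change between the two structures is the group on C2: the (trimethylsilyl)methyl member carries a (trimethylsilyl)methyl group there, the tert-butyl member a tert-butyl group. On the left-hand side of each reaction stand two molecules. One, identical in both members, is the azine, a six-membered ring of C9, N7, N8, C10, N3 and N6, with a methyl group on C9 and a hydrogen on C10. The other is an alkyne with the triple bond C1-C2 and a hydrogen on C1. On the right-hand side stands one molecule, a bicycle with C9 and C10 as bridgeheads, joined by three bridges of two atoms each: N6-N3, N7-N8 and C1-C2. Its new bonds are C9-C1 and C10-C2, and no connection between two atoms is gone. C1-C2 drops to a double bond. N6-N3 and N7-N8 rise to double bonds, while C9-N6, N3-C10, C9-N7 and N8-C10 drop to single bonds. On each side the changed group stands directly on C2, an atom whose bonds change. In the (trimethylsilyl)methyl member a methylene carbon is attached to C2 and the silicon stands one atom further off; in the tert-butyl member the attached atom is a quaternary carbon.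

Two reaction energies within 1.0 kcal/mol of each other are too close to call; otherwise the more negative one is named as the lower; the four reaction energies are computed at B3LYP-D3(BJ)/def2-SVP for the gas phase; the same structures, optimised at B3LYP-D3(BJ)/def2-SVP, are used for both kinds of energy, and the harmonic frequencies come from that level; either member's reaction energy is a difference between the separate, relaxed molecules of the two sides: right-hand side less left-hand side; the conditions behind a free energy are an ideal gas at 1 atm for each molecule, and 298.15 K; where two molecules become one, the free motion of two is traded for vibration in one, and the entropy so lost puts the reaction energy in free energy above the electronic one. The reaction energies in electronic energy are -40.8 kcal/mol (the (trimethylsilyl)methyl member) and -40.6 kcal/mol (the tert-butyl member): a difference of 0.2 kcal/mol, too close to call. In free energy, -20.8 kcal/mol is computed as the reaction energy of the (trimethylsilyl)methyl member, -22.6 kcal/mol as that of the tert-butyl member; the difference comes to 1.8 kcal/mol, and the lower value belongs to the tert-butyl member. Subtracting the (trimethylsilyl)methyl member's reaction energy from the tert-butyl member's gives the energy of a formal exchange: the tert-butyl member's reaction forwards, the (trimethylsilyl)methyl member's backwards. From electronic energy to free energy, +20.0 kcal/mol is the shift of the (trimethylsilyl)methyl member's reaction energy and +18.0 kcal/mol that of the tert-butyl member's; the difference between the two changes by 2.0 kcal/mol, from +0.2 kcal/mol to -1.8 kcal/mol. The count for this class covers 100 pairs built from 84 reactions: a reaction energy shifts by 16.9 kcal/mol in the median, a difference by 1.0 kcal/mol (sizes only); eight in ten differences change by 1.6 kcal/mol at most; 82 pairs can be ranked in electronic energy, and in free energy the ranking is unchanged in 77, reversed in none and lost, as too close, in 5; the pairs counted for the class include this pair. Looking ahead to the next pair of this class, the difference in electronic energy is kept as the estimate in free energy, with 1.6 kcal/mol either way covering eight cases out of ten; of the 82 ranked pairs the ranking survives in 77; a difference changes by 1.0 kcal/mol in the median, a reaction energy on its own shifts by 16.9 kcal/mol: at least twice as much; the 1.6 kcal/mol reflects how the differences scatter, not how accurate the harmonic treatment is. This pair's own difference changes by 2.0 kcal/mol between the two settings, outside the rule's 1.6 kcal/mol; the call is too close in electronic energy; in free energy the lower reaction energy belongs to the tert-butyl member.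

How often such an estimate holds was counted on some computed cases of the class; for further cases it may hold less often.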